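Which bonds have to be made and broken in `CCC/C(C)=[C:5]1/[CH2:4][C:8](=O)[O:2]1>>CCCC(C)=[C:5]=[O:2].O=[C:8]=[CH2:4]`, and what barrier does this step have?

As drawn, from left to right, this step is a [2+2] cycloreversion of a 4-alkylidene beta-lactone to two ketenes.

C4-C5 and C8-O2 are the two bonds that break, and no bond forms between atoms that stand apart in the reactant. C4-C8 rises to a double bond, and O2-C5 rises to a double bond.

The reactant `CCC/C(C)=[C:5]1/[CH2:4][C:8](=O)[O:2]1` is a four-membered ring of C5, C4, C8 and O2, with O2 as the ring oxygen joining C5 to C8. C4 is a methylene carbon bearing two hydrogens, set between C5 and C8. C8 is the lactone carbonyl carbon: it carries a doubly bonded oxygen outside the ring, and that oxygen bears no label and stays doubly bonded to C8. C5 is the ring carbon with the alkylidene group: it carries a double bond to a carbon outside the ring, and that carbon bears a methyl group and a propyl group. No hydrogen changes its atom in this step.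

Cutting the ring along C4-C5 and C8-O2 leaves two fragments. The fragment with C5 and O2 is `CCCC(C)=[C:5]=[O:2]`, in which C5 stands between the alkylidene carbon and O2, with a double bond to each. The fragment with C4 and C8 is `[CH2:4]=[C:8]=O`, in which C8 stands between C4 and its oxygen, with a double bond to each, and C4 is a methylene end.

Counted from the reactant at its lowest located minimum: electronic energies, gas phase, geometries from B3LYP-D3(BJ)/def2-SVP throughout.

This step's barrier is 52.1 kcal/mol at B3LYP-D3(BJ)/def2-SVP and 54.8 kcal/mol at ωB97M-V/def2-TZVP: it moves by +2.7 kcal/mol.

Among the 55 steps of its class computed alike the median move is +2.0 kcal/mol; between +0.8 kcal/mol and +3.6 kcal/mol lie eight of ten: this step lies inside that span.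

For a next step of this class computed alike: add the class's median to the barrier at B3LYP-D3(BJ)/def2-SVP and allow for 1.6 kcal/mol: in eight of ten or more of these steps the sum lay that near the barrier at ωB97M-V/def2-TZVP.

For this step the sum is 54.1 kcal/mol and the barrier at ωB97M-V/def2-TZVP 54.8 kcal/mol: 0.7 kcal/mol apart, within the allowance; with nothing added the two barriers lie 2.7 kcal/mol apart; this step is one of the 55 steps counted.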